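Study notes, one step only. The reaction as drawn: `C[B-:4](C)([CH2:2][CH:6]=[CH2:3])[NH+:8]=[CH2:9]>>C[B:4](C)[NH:8][CH2:9][CH2:3][CH:6]=[CH2:2]`. The step drawn here, read from left to right, is a transfer of the allyl group from boron to the imine carbon within the adduct of an allylborane with an imine, over a ring of six, giving an aminoborane.

The forecaster thought from the very look of the structures that a borate and an iminium held next to each other were primed to react.

What the drawing itself gives: boron carries two methyl groups and the allyl group, bound through C2, and boron is also bound to N8, which is double-bonded to C9. Boron has a formal negative charge and N8 a formal positive one. In the product neither atom carries a formal charge. C2, B4, N8, C9, C3 and C6 make up the ring of six reacting atoms. C3-C9 forms and C2-B4 breaks. C6-C2 rises to a double bond. C3-C6 drops to a single bond, and so does N8-C9.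

The forecaster reasoned that the iminium carbon would be strongly electrophilic and the allyl terminus on the borate a good nucleophile. It expected the pair to react with little reorganization. The forecaster argued that the driving force should be large, with a neutral aminoborane as the product, its nitrogen lone pair donating into the empty boron orbital, and a weak boron-carbon bond traded for a strong carbon-carbon bond. The forecaster concluded that this pairing should make for an easy step and put a number on the barrier. With so much driving force, the transition state should come early. The forecaster pictured C2-B4 as only modestly stretched from its normal length and C3-C9 as still long. The allyl fragment should keep much of its original character at that point. The forecaster guessed a length for each of these two bonds.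

Now the calculation. The path has a single stage. The six ring atoms at the saddle point lie roughly as in the chair form of cyclohexane.

Energies next: energies are given in electronic energy with zero-point energy at ωB97M-V/def2-TZVP//B3LYP-D3(BJ)/def2-SVP in the gas phase, unless something else is named, and a barrier is counted from the minimum at the reactant end of the path. The overall balance of the step is a reaction energy in electronic energy with zero-point energy between the minima at the two ends of the path at ωB97M-V/def2-TZVP//B3LYP-D3(BJ)/def2-SVP in the gas phase that comes to -31.5 kcal/mol. For the climb itself, the calculation gives a barrier in electronic energy with zero-point energy above the minimum at the reactant end of the path at ωB97M-V/def2-TZVP//B3LYP-D3(BJ)/def2-SVP in the gas phase that comes to 4.6 kcal/mol. The blind forecast of 10.0 kcal/mol for the barrier in electronic energy with zero-point energy above the minimum at the reactant end of the path at ωB97M-V/def2-TZVP//B3LYP-D3(BJ)/def2-SVP in the gas phase came out 5.4 kcal/mol too high.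

Next the geometry of the two bonds. The carbon-carbon bond being made is the one to look at here: the path closes on a C3-C9 distance of 1.54 Å at the product end of the path, and the optimised saddle point shows a C3-C9 distance of 2.26 Å at the transition state. The forecast of 2.25 Å for C3-C9 came out 0.01 Å too short, which counts as a hit.

On the boron side the starting point is a C2-B4 distance of 1.70 Å at the reactant end of the path, and the stretch reaches a C2-B4 distance of 1.84 Å at the transition state. The forecast of 2.10 Å for C2-B4 came out 0.26 Å too long.

The motion across the saddle point comes with a single imaginary frequency of 296i cm-1. Of the stretching of the two forming and breaking bonds in the imaginary mode, C3-C9 makes up 79%.

Then the electrons, where charges are IAO charges and bond orders are Wiberg bond orders in the IAO basis, at B3LYP-D3(BJ)/def2-SVP. Atom by atom, the allyl terminus shows a charge of -0.34 e on C3 at the reactant end of the path and then a charge of -0.32 e on C3 at the transition state. The boron atom shows a charge of 0.14 e on B4 at the reactant end of the path and then a charge of 0.17 e on B4 at the transition state. The iminium carbon shows a charge of -0.07 e on C9 at the reactant end of the path and then a charge of -0.09 e on C9 at the transition state.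

How far have the bonds come? The two bonds drawn as forming and breaking stand with a bond order of 0.33 for C3-C9 and a bond order of 0.61 for C2-B4. Inside the allyl unit the computed values are a bond order of 1.28 for C6-C2 and a bond order of 1.57 for C3-C6. At the nitrogen end of the ring the values are a bond order of 1.53 for N8-C9 and a bond order of 0.91 for B4-N8. C3-C9 has covered 28% of the way to its product bond order, and C2-B4 has covered 23% of the way to its product bond order. On average the two forming and breaking bonds stand at 26% of their change in bond order.

Now the position of the saddle point on the path. The blind forecast that the transition state would be early holds: the saddle point is early.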